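`C[Si](C)(C)O[C:1](=[CH2:2])[CH2:3][S:6][C:9]#[N:7]`

The bond to be made, N7-C2, and the bond to be broken, S6-C3, stand in the labelled reaction `C[Si](C)(C)O[C:1](=[CH2:2])[CH2:3][S:6][C:9]#[N:7]>>C[Si](C)(C)O[C:1]([CH2:2][N:7]=[C:9]=[S:6])=[CH2:3]`. The step drawn here, read from left to right, is a [3,3]-sigmatropic rearrangement of an allylic cyanate or thiocyanate to an isocyanate or isothiocyanate. The reactant is a silyl enol ether that carries a thiocyanate group on its allylic carbon. C1 bears the oxygen of the trimethylsilyl ether, a double bond to the terminal methylene C2, and a single bond to the methylene C3. C3 holds S6, S6 is joined to C9, and C9 is tied to the terminal nitrogen N7 by a triple bond. The three atoms S6, C9 and N7 make up the thiocyanate group. The three methyl groups on silicon and the silicon-oxygen link are the same on both sides of the reaction, and the oxygen stays on C1. C2 and C3 each carry two hydrogens on both sides. Read along the reactant, C2, C1, C3, S6, C9 and N7 form an open chain, and the new bond joins its two ends. Besides N7-C2 and S6-C3, four drawn bonds change order. C1-C2 drops to a single bond, and C3-C1 rises to a double bond. N7-C9 drops from a triple to a double bond, and C9-S6 rises to a double bond. At the saddle point the reacting atoms form a ring of six atoms. The product is an allylic isothiocyanate: C2 now bears N7, C3 is the terminal methylene of the new alkene, and S6 is the terminal atom of the new isothiocyanate group. The geometries come from B3LYP-D3(BJ)/def2-SVP; the barriers, electronic energies in the gas phase, count from the reactant at its lowest located minimum. Between B3LYP-D3(BJ)/def2-SVP and ωB97M-V/def2-TZVP this step's barrier moves by +9.0 kcal/mol: from 20.6 kcal/mol to 29.6 kcal/mol. Among the 165 steps of its class computed alike the median move is +5.1 kcal/mol; between +4.1 kcal/mol and +6.9 kcal/mol lie eight of ten: this step lies over the upper end of that span. The barrier at B3LYP-D3(BJ)/def2-SVP with the class's median added came within 1.8 kcal/mol of the barrier at ωB97M-V/def2-TZVP in eight of ten or more of these steps: allow for as much on a next step of the class. Held against this step: the sum, 25.7 kcal/mol, lies 3.9 kcal/mol from the barrier at ωB97M-V/def2-TZVP, 29.6 kcal/mol: outside the allowance.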